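What happens at the reacting atoms of this step, and what does its barrier carry over to a next step of the same class? On the left of `c1coc(-c2cccc[n:1]2)c1.C[C:2](=[O:7])[O:8][OH:6]>>c1coc(-c2cccc[n+:1]2[O-:6])c1.C[C:2]([OH:7])=[O:8]` stand two molecules. N1 is the nitrogen of a six-membered pyridine ring. One of the two carbons next to N1 carries a five-membered furan ring, joined through the furan carbon that adjoins the furan oxygen, and the other carries only hydrogen. The second molecule is the peracid: a methyl group sits on C2, C2 bears O7 by a double bond and O8 by a single bond, O8 is joined to O6, and O6 carries H6. Every atom on the left is drawn with no formal charge. As drawn, from left to right, this step is an oxidation of a pyridine at nitrogen to its N-oxide by a peracid. O6-O8 breaks and N1-O6 forms, which hands O6 from the peracid to the pyridine nitrogen. O6-H6 breaks and H6-O7 forms, which carries H6 across to O7. In the same step C2-O7 drops to a single bond and O8-C2 rises to a double bond. The products are `[O-:6][n+:1]1ccccc1-c1ccco1`, where N1 bears O6 through the new bond, with a formal positive charge on N1 and a formal negative charge on O6, and `C[C:2](=[O:8])[OH:7]`, acetic acid, where O7 now bears the former H6. On geometries from B3LYP-D3(BJ)/def2-SVP throughout: electronic energies in the gas phase, with barriers from the separated molecules. -3.9 kcal/mol: by so much this step's barrier moves from M06-2X/def2-TZVP, 26.3 kcal/mol, to ωB97M-V/def2-TZVP, 22.4 kcal/mol. The median move among 58 steps of its class computed alike is -3.8 kcal/mol; the middle eight tenths reach from -4.0 kcal/mol to -3.6 kcal/mol: this step lies inside that span. What carries over to a next step computed alike is the barrier at M06-2X/def2-TZVP plus the class's median, with an allowance of 0.2 kcal/mol, as an estimate of the barrier at ωB97M-V/def2-TZVP: for eight of ten or more of the counted steps the allowance was enough. Left as they are, this step's two barriers are 3.9 kcal/mol apart; adding the median gives 22.5 kcal/mol and leaves 0.1 kcal/mol: within the allowance. The 58 steps counted include this step.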